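`CCC(=O)C[C:7](CC(=O)CC)=[O+:9][O-:3]`

The bond to be made is C7-O3, and C7-O9 drops to a single bond, in the reaction `CCC(=O)C[C:7](CC(=O)CC)=[O+:9][O-:3]>>CCC(=O)C[C:7]1(CC(=O)CC)[O:9][O:3]1`. As drawn, from left to right, this step is a closure of a carbonyl oxide to a dioxirane. In the reactant C7 carries two identical chains, each a methylene group joined to a ketone carbonyl that bears an ethyl group. C7 is doubly bonded to O9, O9 is singly bonded to O3, and the formal charges are plus on O9 and minus on O3. In the product both oxygens are neutral, and C7 is singly bonded to each of them. The overall charge of the molecule is zero on both sides of the arrow. The product holds a three-membered ring of one carbon and two oxygens. C7 has three neighbours in the reactant, two chain carbons and O9, and four in the product, two chain carbons, O9 and O3. O3 has one neighbour in the reactant, O9, and two in the product. The two ketone groups are drawn alike on both sides of the arrow. The drawn changes are confined to C7, O9 and O3, so the distance to watch along the path is C7-O3.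

For the numbers that come next, energies are given in electronic energy at B3LYP-D3(BJ)/def2-SVP in the gas phase, unless something else is named, and a barrier is counted from the minimum at the reactant end of the path. Throughout, bond orders are Wiberg bond orders in the IAO basis. Along the path the bonds change in one stage. Where does the transition state lie? The transition state comes at 5% of the stretch of the path in which the bonds change. And how far has the bond change come there? Judged by how far the bond change has come at the transition state, 9% (under 40% early, over 60% late), the transition state is early; the per cent of the stretch says where it lies on the way, which is another measure. How high is the barrier? The computed path has a 21.2 kcal/mol barrier in electronic energy above the minimum at the reactant end of the path at B3LYP-D3(BJ)/def2-SVP in the gas phase. Beside it stands an 18.4 kcal/mol barrier in electronic energy above the minimum at the reactant end of the path at ωB97M-V/def2-TZVP//B3LYP-D3(BJ)/def2-SVP in the gas phase.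

The new bond to look at is C7-O3, and at 5% of the stretch of the path in which the bonds change the electronic energy at B3LYP-D3(BJ)/def2-SVP in the gas phase is 21.2 kcal/mol above the minimum at the reactant end of the path, with C7-O3 at 2.02 Å (bond order 0.33). At what point of the stretch has C7-O3 come through the middle of its change? C7-O3 is half changed at 40% of the stretch of the path in which the bonds change. Then, for C7-O3, at 95% of the stretch of the path in which the bonds change the electronic energy at B3LYP-D3(BJ)/def2-SVP in the gas phase is 8.4 kcal/mol below the minimum at the reactant end of the path, with C7-O3 at 1.46 Å (bond order 0.88). At 95% of that stretch the path is not yet at its end: the energy there lies 9.9 kcal/mol above the minimum at the product end of the path. The step has a reaction energy in electronic energy between the minima at the two ends of the path at B3LYP-D3(BJ)/def2-SVP in the gas phase that comes to -18.3 kcal/mol.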